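Start with the bonds you have to make and break in `C=[C:9]([CH:1]=[O:4])[C:7](=O)O>>C=[C:9]=[CH:1][O:4][C:7](=O)O`: C7-O4 forms and C7-C9 breaks. In this step, as in every member of its class, a carbon-oxygen bond forms, a carbon-carbon bond breaks, a carbon-carbon single bond becomes a double bond and a carbon-oxygen double bond becomes a single bond; the members are steps that start from one molecule, all from two public data sets and recomputed here. In the steps of one class the same bonds change and the same ones share an atom; the members have at most 10 non-hydrogen atoms.

What are you looking at on the left? One molecule, an acrylic acid that carries a formyl group on the same carbon as its carboxyl group. That carbon is C9. It has three partners: a methylene end through a double bond, C1 through a single bond and C7 through a single bond. C1 is the formyl carbon, with one hydrogen and a double bond to O4. C7 is the carboxyl carbon, with a carbonyl oxygen and a hydroxyl group beside its bond to C9. Where does the carboxyl carbon end up? On O4, the formyl oxygen, two bonds away from C9 by way of C1. And the other two changes? C1-C9 rises to a double bond and C1-O4 drops to a single bond. Which atoms react, then? C7, C9, C1 and O4, and at the saddle point they form a ring of four atoms. What is new in the product, allenyl hydrogen carbonate? C9 now bears two double bonds, one to the methylene carbon and one to C1; C1 bears its hydrogen and O4; O4 links C1 to C7; and C7 bears three oxygens.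

One level throughout, B3LYP-D3(BJ)/def2-SVP, geometries and harmonic frequencies included; 298.15 K, an ideal gas at 1 atm; in this class one molecule passes through the saddle point; each barrier is taken from the minimum at the reactant end of the path. A free energy of activation holds more than the electronic barrier: the changes in zero-point energy and thermal enthalpy, and the entropy change times minus the temperature. This step has an electronic barrier of 72.7 kcal/mol; in free energy it stands at 71.4 kcal/mol: a correction of -1.3 kcal/mol. Among 244 steps of this class the correction runs from -3.2 kcal/mol to -0.4 kcal/mol in four cases of five, with -1.8 kcal/mol as its median; the step told here lies inside that range. With only the electronic barrier of a further step in hand: take off 1.8 kcal/mol, keep 1.4 kcal/mol as margin; at least four of five counted steps lay inside. Here: 70.9 kcal/mol with the median correction, 71.4 kcal/mol by the calculation: 0.5 kcal/mol apart, inside the margin.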